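`N1C(=O)[C@@](c2ccc(c(c21)F)F)(c1ccc(cc1)O)[CH2:1][CH:6]1[CH2:4][CH2:3][CH2:2][CH2:5][CH2:7]1`

The saturated carbon ring C6-C7-C5-C2-C3-C4 is the part of `N1C(=O)[C@@](c2ccc(c(c21)F)F)(c1ccc(cc1)O)[CH2:1][CH:6]1[CH2:4][CH2:3][CH2:2][CH2:5][CH2:7]1` that moves. The step is a cyclohexane ring passing out of its chair. Ring atom C6 carries the methylene C1, and C1 joins the ring to the quaternary carbon of an oxindole core. That carbon also holds a para-hydroxyphenyl group, and the benzene ring of the core bears fluorine atoms on neighbouring positions. The remaining ring atoms carry hydrogen alone, which leaves C6 as the single substituted point of the moving part. Both geometries and energies are those of OrbMol v2, a neural network potential. The drawing leaves several matters open. In which chair does the motion begin? The chair is the one in which C1 on C6 is axial. Is that chair the favoured one? Whether this chair is the lower of the two was not computed. What shape does the ring take at the end of the step? From the chair the ring passes to a twist-boat. How does the pucker of the ring change along the way? The total pucker of the ring goes from 0.57 Å in the chair to 0.58 Å in the transition state and to 0.77 Å in the twist-boat. The potential stands in for ωB97M-V in def2-TZVPD. What does the step cost in energy? Barriers start from the starting minimum, as gas-phase electronic energy. The ring crosses a 10.3 kcal/mol barrier. One initial conformer lies behind the barrier. The twist-boat faces a return barrier of 3.8 kcal/mol. The end lies 6.5 kcal/mol above the start. This is the first leg of a ring inversion; the way on to the other chair was not computed.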